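`C1CC1[N:3]1C[CH2:5]1`

Question: what does it do to the barrier of the hydrogen shift from C5 to N3 in an N-substituted aziridine when the cyclopropyl group on N3 is exchanged for a carbamoylmethyl group?

Read the two reactants as drawn. In `C1CC1[N:3]1C[CH2:5]1` the ring nitrogen N3 sits in a three-membered ring with two carbons, one of them C5, and outside that ring it carries a cyclopropyl group. In `NC(=O)C[N:3]1C[CH2:5]1` the same nitrogen carries a methylene group that bears a primary amide. Everything else is alike. The varied group stands directly on N3, an atom that takes on a bond, and it is one atom removed from C5, which gives one up. In both members N3-H5 forms and C5-H5 breaks. The product, `C1CC1[NH+:3]1C[CH-:5]1` or `NC(=O)C[NH+:3]1C[CH-:5]1`, is drawn with a positive formal charge on N3 and a negative one on the neighbouring C5, both inside the ring.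

From the structures alone, the forecaster reasoned that whatever stabilises the charge-separated product should also help the saddle point. It thought that the cyclopropyl group could give a little electron density to N3 but would offer nothing to the negative carbon. The forecaster argued that the amide arm would pull electron density from N3, which by itself should make the shift harder. Against this, the forecaster pictured the flexible arm turning its amide toward the negative charge on C5, with the amide dipole expected to line up with the positive nitrogen. The forecaster judged that this internal stabilisation would outweigh the inductive penalty, so the carbamoylmethyl member was expected to have the lower barrier.

For the energies, what follows is electronic energy at ωB97X-D3/def2-TZVP in the gas phase wherever nothing else is named, with each barrier counted from the reactant as the data set optimised it. The energies at ωB97X-D3/def2-TZVP are those of the data set of Grambow, Pattanaik and Green; the set checked for each saddle point that the motion of the imaginary mode fits the bonds that change and reports no path followed down from any of them; bond orders, charges and any energy named at B3LYP-D3(BJ)/def2-SVP are ours, on the data set's geometries. On which member has which barrier: the blind forecast that the carbamoylmethyl member would have the lower barrier does not hold: the barrier in electronic energy at ωB97X-D3/def2-TZVP in the gas phase (above the reactant as the data set optimised it) for the carbamoylmethyl member, 71.0 kcal/mol, is higher than that for the cyclopropyl member, 69.4 kcal/mol. Set from one member to the other, the barrier in electronic energy at ωB97X-D3/def2-TZVP in the gas phase (above the reactant as the data set optimised it) of the carbamoylmethyl member lies 1.6 kcal/mol above that of the cyclopropyl member. The blind forecast of 3.0 kcal/mol for the gap by which the carbamoylmethyl member would lie below the other, both barriers taken in electronic energy at ωB97X-D3/def2-TZVP in the gas phase (above the reactant as the data set optimised it), came out 4.6 kcal/mol too large.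

Now the transition states, beginning with the bond to the atom that bears the varied group, N3-H5, and then C5-H5. Here by bond order is meant the Wiberg bond order in the IAO basis, at B3LYP-D3(BJ)/def2-SVP on the data set's geometries. In the calculation the transition state is late in both members, and the two members are about the same in the mean share of their change in bond order that the two forming and breaking bonds have made, the share of its change in bond order that N3-H5 has made, the share of its change in bond order that C5-H5 has made and the synchronicity, all at the transition state.

What remains is the product side of the step: the reaction energy in electronic energy at ωB97X-D3/def2-TZVP in the gas phase (between the two sides as the data set optimised them) for the cyclopropyl member, 54.6 kcal/mol, is lower than that for the carbamoylmethyl member, 56.9 kcal/mol.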